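Question: for the step below, how high is the barrier, how long are the two breaking bonds at the transition state, and what does that transition state look like?

Answer. The forecaster could see the structures, the bonds that change, the level and the medium; it could see no number of the calculation. The step as drawn is `O=[S:6]1(=O)[CH2:2][CH:8]=[CH:7][C@H:5]1c1c(F)c(F)c(F)c(F)c1F>>O=[S:6]=O.Fc1c(F)c(F)c(/[CH:5]=[CH:7]/[CH:8]=[CH2:2])c(F)c1F`. The step drawn here, read from left to right, is a cheletropic loss of sulfur dioxide from a 3-sulfolene to a diene.

Read from the drawing, the reactant is a five-membered ring of S6, C2, C8, C7 and C5. S6 carries two oxygens, C2 is a methylene carbon, C8 and C7 share the ring's double bond, and C5 bears one hydrogen and the pentafluorophenyl group. On the product side S6 leaves with its two oxygens, so the C2-S6 and C5-S6 bonds break. C2-C8 rises to a double bond, C7-C5 rises to a double bond, and C8-C7 drops to a single bond. What remains is an open chain of four carbons with the aryl group on C5.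

The forecaster reasoned that the step should release energy, with a very stable small molecule and a conjugated diene to gain. It concluded that the transition state should be central. The forecaster argued that the aryl group should spread the radical character growing at C5 into its ring, and that the methylene carbon C2 would have no such help. It expected C5-S6 to stretch further than C2-S6 at the transition state. For the barrier, the forecaster thought that the sulfur dioxide unit would have to pivot away from the ring while both bonds were partly intact. It reasoned that this pivot would cost energy, and that the aryl group would cut the cost through the same benzylic stabilisation. It expected the conjugation of the emerging aryl diene to help as well.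

Now the calculation, bond by bond. The path opens with C2-S6 at 1.84 Å at the reactant end of the path and then reaches C2-S6 at 2.19 Å at the transition state. The forecast of 2.30 Å for C2-S6 was 0.11 Å too long, which counts as a hit. For the other breaking bond, the computed path has C5-S6 at 1.88 Å at the reactant end of the path and then C5-S6 at 2.42 Å at the transition state. The forecast of 2.55 Å for C5-S6 was 0.13 Å too long, which counts as a hit.

How far have the bonds come at the saddle point? Bond orders are Wiberg bond orders in the IAO basis and charges are IAO charges, at B3LYP-D3(BJ)/def2-SVP. The optimised structure has C2-S6 with a bond order of 0.42 at the transition state and C5-S6 with a bond order of 0.28. C2-S6 has covered 45% of the way to its product bond order, and C5-S6 has covered 63% of the way to its product bond order. At the transition state, C2-S6 is less advanced than C5-S6. On average the two breaking bonds stand at 54% of their change in bond order at the transition state. The blind forecast that the transition state would be central holds: the transition state is central.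

The carbon chain can be read the same way. Its three bonds show C2-C8 with a bond order of 1.32 at the transition state, C7-C5 with a bond order of 1.33 and C8-C7 with a bond order of 1.53. The saddle point has a synchronicity of 0.84 at the transition state, and along the path the bonds change in one stage.

The charges come next, atom by atom. At the sulfur, the calculation has a charge of 1.89 e on S6 at the reactant end of the path and then a charge of 1.53 e on S6 at the transition state. The methylene end shows a charge of -0.44 e on C2 at the reactant end of the path and then a charge of -0.34 e on C2 at the transition state. The aryl-bearing end shows a charge of -0.29 e on C5 at the reactant end of the path and then a charge of -0.17 e on C5 at the transition state.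

The remaining question is the height of the barrier. The level is ωB97M-V/def2-TZVP//B3LYP-D3(BJ)/def2-SVP in the gas phase and the energies are given in electronic energy, unless something else is named; a barrier is counted from the reactant at its lowest located minimum. Keeping the structures of the saddle point and of the minima on both sides as B3LYP-D3(BJ)/def2-SVP gave them, the barrier in electronic energy above the reactant at its lowest located minimum in the gas phase is 16.8 kcal/mol at B3LYP-D3(BJ)/def2-SVP, 27.3 kcal/mol at M06-2X/6-31G(d), 27.1 kcal/mol at PBE0-D3(BJ)/def2-TZVP, 29.1 kcal/mol at ωB97X-D/def2-TZVP and 30.4 kcal/mol at ωB97M-V/def2-TZVP. The blind forecast of 29.0 kcal/mol for the barrier in electronic energy above the reactant at its lowest located minimum at ωB97M-V/def2-TZVP//B3LYP-D3(BJ)/def2-SVP in the gas phase was 1.4 kcal/mol too low, which counts as a hit.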